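The bonds to settle in `N[C:5](C/[CH:6]=[CH:2]\O)=[O:9]>>N[C@:5]12C[C@H:6]1[C@@H:2](O)[O:9]2` are four: C5-C6 and C2-O9 have to be made, C2-C6 drops to a single bond, C5-O9 drops to a single bond, and no bond breaks outright. Sorted by what happens to the bonds, this step stands with steps that start from one molecule, from a public data set, recomputed alike, in which likewise a carbon-carbon bond forms, a carbon-oxygen bond forms, a carbon-carbon double bond becomes a single bond and a carbon-oxygen double bond becomes a single bond. Of a structure only the changing bonds, and which of them have an atom in common, decide on membership; 9 non-hydrogen atoms is the largest member's size.

What is the starting molecule? It is an open chain with a primary amide at one end: the carbonyl carbon C5 bears the amino group and the double-bonded O9, and a methylene carbon links it to C6. C6 carries one hydrogen and a double bond to C2, and C2 carries one hydrogen and a hydroxyl group. This end of the chain is an enol, drawn with the hydroxyl group and the methylene carbon cis across the double bond.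

How do the reacting atoms stand at the saddle point? C5, C6, C2 and O9 form a ring of four atoms there, with the carbonyl group and the carbon-carbon double bond as opposite sides.

What is new in the product? A four-membered ring of C5, C6, C2 and O9 shares C5-C6 with a three-membered ring completed by the methylene carbon. C5 now bears the amino group, O9, C6 and the methylene carbon. C6 bears C5, C2, the methylene carbon and one hydrogen. C2 bears O9, C6, the hydroxyl group and one hydrogen, and O9 is an ether oxygen between C5 and C2.

Both barriers are electronic energies in the gas phase, counted from the minimum at the reactant end of the path, on geometries from B3LYP-D3(BJ)/def2-SVP. At B3LYP-D3(BJ)/def2-SVP this step's barrier is 72.4 kcal/mol, at ωB97M-V/def2-TZVP 68.6 kcal/mol: a move by -3.8 kcal/mol. That move has a median of -2.7 kcal/mol in its class (118 steps computed alike) and runs from -4.7 kcal/mol to -1.2 kcal/mol in eight of ten: this step lies inside that span. For a next step of this class computed alike: add the class's median to the barrier at B3LYP-D3(BJ)/def2-SVP and allow for 2.0 kcal/mol: in eight of ten or more of these steps the sum lay that near the barrier at ωB97M-V/def2-TZVP. Taken as it is, this step's barrier at B3LYP-D3(BJ)/def2-SVP misses the one at ωB97M-V/def2-TZVP by 3.8 kcal/mol; with the median added the sum reads 69.7 kcal/mol and misses by 1.1 kcal/mol: within the allowance. This step is one of the 118 steps counted.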